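What happens to the atoms of these two molecules when they join, and which bonds change between them?

Start with the groups on the drawing: `Fc1c(F)c(F)c([C:3]([CH:9]=[C:1]=[O:4])=[O:8])c(F)c1F.C[C:10]#[C:7]C>>C[c:10]1[o:8][c:3](-c2c(F)c(F)c(F)c(F)c2F)[cH:9][c:1](=[O:4])[c:7]1C`. As drawn, from left to right, this step is a [4+2] cycloaddition of an alpha-oxoketene with an alkyne to a 4H-pyran-4-one. In the first molecule, `[O:4]=[C:1]=[CH:9][C:3](=[O:8])c1c(F)c(F)c(F)c(F)c1F`, a pentafluorophenyl group sits on the carbonyl carbon C3, which carries O8. C3 is joined to C9, a carbon with one hydrogen, and C9 is joined to C1, the ketene carbon, which carries O4. C1 has just those two neighbours, C9 and O4, and bears no substituent of its own. The second molecule, `C[C:10]#[C:7]C`, is an alkyne: C10 and C7 are the two carbons of the triple bond, and each of them bears one methyl group. The two alkyne carbons carry the same group.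

Two bonds form. O8-C10 joins the carbonyl oxygen to one alkyne carbon, and C1-C7 joins the ketene carbon to the other. The chain of O8, C3, C9 and C1 and the pair C7 and C10 close a six-membered ring, with O8 as its one ring oxygen. Within that ring, O8-C3 drops to a single bond, C3-C9 rises to a double bond, and C9-C1 drops to a single bond. C10-C7, triple in the alkyne, is a double bond in the product, `Cc1oc(-c2c(F)c(F)c(F)c(F)c2F)cc(=O)c1C`.

Every structure stays as optimised in the gas phase; a solvent model changes the energy alone; barriers are told in electronic energy, at B3LYP-D3(BJ)/def2-SVP; as its zero a barrier has the separated molecules. For this step a barrier of 11.8 kcal/mol in the gas phase stands beside one of 12.7 kcal/mol in a conductor-like polarizable continuum model of acetonitrile; that makes a shift of +0.9 kcal/mol. Across the 277 steps counted in this class, a median shift of +2.6 kcal/mol is found, and a span of +1.4 kcal/mol to +3.3 kcal/mol for eight of ten; this step, itself counted, lies below that span. When a further step of the class is taken up, add 2.6 kcal/mol to its barrier in the gas phase to estimate the one in the conductor-like model of acetonitrile, the margin being 1.2 kcal/mol, the span's greatest distance from the median; the margin is as wide as the shift scatters in the class and says nothing of a model's accuracy. Worked through for this step, 11.8 kcal/mol plus 2.6 kcal/mol equals 14.4 kcal/mol; the barrier computed in the conductor-like model of acetonitrile is 12.7 kcal/mol; the two lie 1.7 kcal/mol apart, outside the margin; without the 2.6 kcal/mol of the rule the gap is 0.9 kcal/mol, the smaller of the two: here the 2.6 kcal/mol takes the estimate further off. On the same geometries the more reliable ωB97M-V/def2-TZVP gives this step a gas-phase barrier of 18.9 kcal/mol.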